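A synthetic chemist starts with the groups that sit on the reacting atoms, and these can be read straight off the reaction as drawn: `[CH:2]#[N+:5][CH2-:6].O=C(C1CC1)[CH:3]=[CH2:1]>>O=C(C1CC1)[C@@H:3]1[CH:2]=[N:5][CH2:6][CH2:1]1`. As drawn, from left to right, this step is a 1,3-dipolar cycloaddition of a nitrile ylide to an alkene.

Take the nitrile ylide `[CH:2]#[N+:5][CH2-:6]` to begin with. It is a chain of three heavy atoms with no substituent beyond hydrogen on either end. C2 carries one hydrogen and is triple-bonded to N5, and C6 is a methylene end. The formal plus charge stands on N5 and the formal minus charge on C6.

The alkene `O=C(C1CC1)[CH:3]=[CH2:1]` is the partner with the substituent. C1 is a bare methylene end with two hydrogens. C3 carries one hydrogen and the ketone carbonyl, and the carbonyl carbon carries a cyclopropyl group, a ring of three carbons. The carbonyl and the cyclopropyl group are unlabelled, and their bonds stay as drawn.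

Two carbon-carbon bonds form. C2-C3 joins the hydrogen-bearing end of the ylide to the alkene carbon that holds the carbonyl. C6-C1 joins the two methylene ends to each other. C3-C1 drops to a single bond.

What is new in the product `O=C(C1CC1)[C@@H:3]1[CH:2]=[N:5][CH2:6][CH2:1]1` is a five-membered ring of four carbons and one nitrogen: the ylide brings three ring atoms and the alkene two. The ring holds one carbon-nitrogen double bond, and the cyclopropyl ketone now hangs from C3, a stereocentre as drawn, which still bears its hydrogen.

The geometries come from B3LYP-D3(BJ)/def2-SVP; the barriers, electronic energies in the gas phase, count from the complex of the two partners. A complex of the two molecules lies 7.0 kcal/mol below them at B3LYP-D3(BJ)/def2-SVP, and the saddle point 2.3 kcal/mol below them: counted from the separated molecules the barrier would be negative, so the barriers here count from the complex. One caution: in a basis of this size each partner borrows the other's basis functions once the two are close, which lowers the complex and the transition state by a few kcal/mol against the separated molecules (basis-set superposition). Between B3LYP-D3(BJ)/def2-SVP and ωB97M-V/def2-TZVP this step's barrier moves by +1.5 kcal/mol: from 4.7 kcal/mol to 6.2 kcal/mol. Of its class 193 steps are computed alike: for them that move has a median of +1.3 kcal/mol, and eight of ten lie between +0.5 kcal/mol and +1.9 kcal/mol: this step lies inside that span. In eight of ten or more of these steps the class's median, added to the barrier at B3LYP-D3(BJ)/def2-SVP, gave the barrier at ωB97M-V/def2-TZVP to within 0.8 kcal/mol: on a next step of the class computed alike allow for that much. For this step too the sum came within the allowance: 6.0 kcal/mol, 0.2 kcal/mol from its barrier at ωB97M-V/def2-TZVP; taken as it is, the barrier at B3LYP-D3(BJ)/def2-SVP misses that at ωB97M-V/def2-TZVP by 1.5 kcal/mol; this step is one of the 193 steps counted.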